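In `CO[C:3]1=[N:5][C@H:7](Br)[CH2:2]1>>CO[C:3](/[N:5]=[CH:7]/Br)=[CH2:2]` the bond that has to break is C2-C7. It is the only link of the reactant that is gone in the product, and no pair of atoms that stands apart in the reactant is joined in the product. What has to be made is double bonds between atoms already joined: C2-C3 rises to a double bond and N5-C7 rises to a double bond, while C3-N5 drops to a single bond.

Every later claim has to stand on that drawing, and it deserves a close reading. The reactant holds a four-membered ring. Its ring atoms are C2, C3, N5 and C7. C3 carries the methoxy group and is doubly bonded to N5. C7 carries the bromine and one hydrogen, and C2 is a methylene carbon joined to C3 and C7. In the product the ring is gone: the atoms run as an open chain from C2 through C3 and N5 to C7, with the methoxy group still on C3 and the bromine still on C7.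

The step drawn here, read from left to right, is a four-electron ring opening of a 1-azetine.

A name for the step gives no energy, and what has to be known is still open. How high is the climb? Where along the path does the transition state lie? In how many stages do the bonds change? Where does the product end stand against the reactant end?

Two conventions have to be fixed before any number can be weighed. Here energies are given in electronic energy at B3LYP-D3(BJ)/def2-SVP in the gas phase, unless something else is named, and a barrier is counted from the minimum at the reactant end of the path. Likewise, bond orders are Wiberg bond orders in the IAO basis.

Where, then, is the top of the climb? The transition state lies at 43% of the stretch of the path in which the bonds change. The molecule there deserves a look, and the bond to watch is C2-C7. At 43% of the stretch of the path in which the bonds change the electronic energy at B3LYP-D3(BJ)/def2-SVP in the gas phase is 32.9 kcal/mol above the minimum at the reactant end of the path, with C2-C7 at 2.15 Å (bond order 0.53).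

Is one figure for the climb enough? The calculation has a 32.9 kcal/mol barrier in electronic energy above the minimum at the reactant end of the path at B3LYP-D3(BJ)/def2-SVP in the gas phase. Beside it stands a 37.4 kcal/mol barrier in electronic energy above the minimum at the reactant end of the path at ωB97M-V/def2-TZVP//B3LYP-D3(BJ)/def2-SVP in the gas phase.

How far have the changes come at the top? Judged by how far the bond changes have come, the transition state is central. For the bond under watch, C2-C7 is half changed at 43% of the stretch of the path in which the bonds change. That leaves the question of stages. Along the path the bonds change in one stage.

How much of C2-C7 is left once the top is passed? The next place to look lies toward the close of the stretch in which the bonds change. At 97% of the stretch of the path in which the bonds change the electronic energy at B3LYP-D3(BJ)/def2-SVP in the gas phase is 17.7 kcal/mol above the minimum at the reactant end of the path, with C2-C7 at 2.60 Å (bond order 0.13). At 97% of that stretch the path is not yet at its end: the energy there lies 13.8 kcal/mol above the minimum at the product end of the path. The calculation finds a reaction energy of 3.9 kcal/mol in electronic energy between the minima at the two ends of the path at B3LYP-D3(BJ)/def2-SVP in the gas phase.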